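`[H]/N=[C:6]1\[CH-:5][C@H:8](C#N)[N+:2]1(C)C`

Two methyl groups sit on N2, a cyano group and one hydrogen on C8, one hydrogen on C5 and an imino group on C6, in the step drawn as `[H]/N=[C:6]1\[CH-:5][C@H:8](C#N)[N+:2]1(C)C>>[H]/N=[C:6](\[CH:5]=[CH:8]\C#N)[N:2](C)C`. In this step, as in every member of its class, a carbon-nitrogen bond breaks and a carbon-carbon single bond becomes a double bond; the members are steps that start from one molecule, all from a public data set and recomputed here. In the steps of one class the same bonds change and the same ones share an atom; the members have at most 10 non-hydrogen atoms. The reactant `[H]/N=[C:6]1\[CH-:5][C@H:8](C#N)[N+:2]1(C)C` is a ring of four atoms, in which N2 is bonded to C6 and C8, and C5 is bonded to the same two carbons. It carries two formal charges: plus on N2, which has four bonds to carbon, and minus on C5, which stands between C6 and the stereocentre C8. The imino group lies outside the ring, as a carbon-nitrogen double bond from C6 to a nitrogen that bears one hydrogen. The N2-C8 bond breaks, which opens the ring, and C5-C8 rises to a double bond. The product `[H]/N=[C:6](\[CH:5]=[CH:8]\C#N)[N:2](C)C` is an open chain with a new double bond between C5 and C8, each of which now bears one hydrogen, and the cyano group stays on C8. N2 is neutral, with three bonds to carbon, and C8 is no stereocentre now.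

The geometries come from B3LYP-D3(BJ)/def2-SVP; the barriers, electronic energies in the gas phase, count from the minimum at the reactant end of the path. At B3LYP-D3(BJ)/def2-SVP this step's barrier is 11.2 kcal/mol, at ωB97M-V/def2-TZVP 15.9 kcal/mol: a move by +4.7 kcal/mol. In its class, 87 steps computed alike, the same change comes to +2.2 kcal/mol in the median and to between +0.6 kcal/mol and +4.3 kcal/mol in eight of ten: this step lies over the upper end of that span. In eight of ten or more of these steps the class's median, added to the barrier at B3LYP-D3(BJ)/def2-SVP, gave the barrier at ωB97M-V/def2-TZVP to within 2.1 kcal/mol: on a next step of the class computed alike allow for that much. Two distances for this step: 4.7 kcal/mol between its barriers at B3LYP-D3(BJ)/def2-SVP and at ωB97M-V/def2-TZVP as they stand, 2.5 kcal/mol once the median is added (13.4 kcal/mol): the latter is outside the allowance. This step is one of the 87 steps counted.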